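I start with the drawings. The trifluoromethyl member is `C[CH:3]=[N+:9]=[N-:6].C[C:2](C)=[N:7]C(F)(F)F>>C[C@H:3]1[N:9]=[N:6][N:7](C(F)(F)F)[C:2]1(C)C`. The cyanomethyl member is `C[CH:3]=[N+:9]=[N-:6].C[C:2](C)=[N:7]CC#N>>C[C@@H:3]1[N:9]=[N:6][N:7](CC#N)[C:2]1(C)C`. Both use the same partner, `C[CH:3]=[N+:9]=[N-:6]`, whose chain of three reacting atoms runs C3, N9, N6. The other partner is `C[C:2](C)=[N:7]C(F)(F)F` in the trifluoromethyl member and `C[C:2](C)=[N:7]CC#N` in the cyanomethyl member. C2 carries two methyl groups in both. N7 carries the group that varies, a trifluoromethyl group in one member and a cyanomethyl group in the other. That group sits directly on a reacting atom. N7 gains a bond: N6-N7 forms. C3-C2 forms too, and a ring of five atoms closes. C2-N7 drops to a single bond, and so does C3-N9.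

One group is changed, right on N7. I have three questions. How high is each barrier? Which new bond has come further at each transition state? What charge sits on the reacting atoms?

The barrier comes first. The level is ωB97M-V/def2-TZVP//B3LYP-D3(BJ)/def2-SVP in the gas phase and the energies are given in electronic energy, unless something else is named; a barrier is counted from the separated molecules. Going from the trifluoromethyl member to the cyanomethyl member raises the barrier in electronic energy above the separated molecules at ωB97M-V/def2-TZVP//B3LYP-D3(BJ)/def2-SVP in the gas phase by 3.9 kcal/mol, from 12.3 kcal/mol to 16.2 kcal/mol.

Now I look at each transition state. Bond orders are Wiberg bond orders in the IAO basis and charges are IAO charges, at B3LYP-D3(BJ)/def2-SVP. The varied group stands on N7. The bond I ask about now is N6-N7. Where does it stand beside C3-C2 in the trifluoromethyl member? At the transition state of the trifluoromethyl member, N6-N7 is less advanced than C3-C2. And in the cyanomethyl member? At the transition state of the cyanomethyl member, C3-C2 is further along than N6-N7. How evenly do the two new bonds change? The synchronicity at the transition state of the cyanomethyl member, 0.73, is larger than that at the transition state of the trifluoromethyl member, 0.61.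

Now the step as a whole. The transition state is early in both members, and the two members are about the same in the mean share of their change in bond order that the two forming bonds have made and the charge on C3, all at the transition state. I set those aside and turn to what differs. Where does each step end? The reaction energy in electronic energy between the separate, relaxed molecules of the two sides at ωB97M-V/def2-TZVP//B3LYP-D3(BJ)/def2-SVP in the gas phase for the trifluoromethyl member, -26.0 kcal/mol, is higher than that for the cyanomethyl member, -28.5 kcal/mol.

Charges are next. N7 carries the group. I take its charge now. The charge on N7 at the transition state of the cyanomethyl member, -0.35 e, is more positive than that at the transition state of the trifluoromethyl member, -0.41 e. C2 is the other atom of the old double bond. The charge on C2 at the transition state of the cyanomethyl member, 0.14 e, is more negative than that at the transition state of the trifluoromethyl member, 0.17 e. One atom remains: N6, the partner of N7 in the new bond. The charge on N6 at the transition state of the cyanomethyl member, -0.03 e, is more negative than that at the transition state of the trifluoromethyl member, 0.02 e. Does the charge on N6 go along with the barrier here?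

In this pair the lower barrier in electronic energy above the separated molecules at ωB97M-V/def2-TZVP//B3LYP-D3(BJ)/def2-SVP in the gas phase goes with the more positive charge on N6 at the transition state.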